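At the reactant end of the path stand two molecules, `C/[CH:8]=[N+:2](/C)[O-:6]` and `CS(=O)(=O)/[N:1]=[CH:4]/C`, and the step drawn joins them into `CS(=O)(=O)[N:1]1[O:6][N:2](C)[C@H:8](C)[C@H:4]1C`.

The step drawn here, read from left to right, is a 1,3-dipolar cycloaddition of a nitrone to an imine. This way round is computed here as a rival to the other one; whether partners of these two kinds take it in an experiment is not said here.

The structures settle which atoms are involved. In the nitrone, C8 carries a methyl group and a hydrogen and is double-bonded to N2. N2 carries a methyl group and O6, with the formal positive charge on N2 and the formal negative charge on O6. In the imine, C4 carries a methyl group and a hydrogen and is double-bonded to N1, and N1 carries the methylsulfonyl group.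

The product as drawn contains a five-membered ring. Its atoms run N1, O6, N2, C8, C4, which places three heteroatoms in an unbroken run. Two bonds form to close it, C8-C4 and O6-N1. C8-N2 drops to a single bond, and C4-N1 drops to a single bond. The formal charges of N2 and O6 are gone from the drawing of the product, and every methyl group stays on the atom that carried it. The transition state treated here has the exo shape.

Two matters remain open from the drawings alone: the position of the transition state on the path, and the way the changes at C8-C4 and O6-N1 relate to each other.

For the bonds, bond orders are Wiberg bond orders in the IAO basis and charges are IAO charges. As for energies, barriers are counted from the complex of the two partners; unless something else is named they are given in electronic energy, in the gas phase, at B3LYP-D3(BJ)/def2-SVP.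

Where does the transition state lie? The transition state lies at 51% of the stretch of the path in which the bonds change. Judged by how far the bond changes have come at the transition state, 49% on average (under 40% early, over 60% late), the transition state is central; the per cent of the stretch says where it lies on the way, which is another measure.

Now look at C8-C4 and O6-N1: at 50% of the stretch of the path in which the bonds change the electronic energy at B3LYP-D3(BJ)/def2-SVP in the gas phase is 23.4 kcal/mol above the complex of the two partners, with C8-C4 at 1.84 Å (bond order 0.60), O6-N1 at 2.25 Å (0.28).

How high is the barrier of this step? The calculation finds a 23.4 kcal/mol barrier in electronic energy above the complex of the two partners at B3LYP-D3(BJ)/def2-SVP in the gas phase. Beside it stands a 27.1 kcal/mol barrier in electronic energy above the complex of the two partners at ωB97M-V/def2-TZVP//B3LYP-D3(BJ)/def2-SVP in the gas phase.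

Do the two new bonds change together or one after the other? Along the path O6-N1 lags behind C8-C4. C8-C4 is half changed at 44% of the stretch of the path in which the bonds change, and O6-N1 is half changed at 68% of that stretch. Along the path the bonds change in one stage.

The atoms to look at once more are O6 and N1, with C8 and C4 beside them: at 97% of the stretch of the path in which the bonds change the electronic energy at B3LYP-D3(BJ)/def2-SVP in the gas phase is 20.3 kcal/mol above the complex of the two partners, with C8-C4 at 1.58 Å (bond order 0.92), O6-N1 at 1.65 Å (0.76).

For the step as a whole, the calculation arrives at a reaction energy in electronic energy between the minima at the two ends of the path at B3LYP-D3(BJ)/def2-SVP in the gas phase that comes to 18.9 kcal/mol.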